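At the reactant end of the path, before any bond has started to change, the molecule is `Clc1ccc(-c2cc[c:3]([N+:7]#[C-:8])cc2)cc1`. At the other end stands `Clc1ccc(-c2cc[c:3]([C:8]#[N:7])cc2)cc1`. The step drawn here, read from left to right, is a rearrangement of an isocyanide to a nitrile.

What is the frame of the reactant? Two six-membered benzene rings are joined by a single carbon-carbon bond, a biphenyl skeleton. One ring carries a chlorine atom para to that bond. The other ring carries the isocyano group in the same para position, and the ring carbon bearing this group is C3.

How is the isocyano group attached? Through its nitrogen: C3 is bonded to N7, and N7 is joined to C8 by a triple bond. The chain runs C3, N7, C8, and it ends at C8, which has no further atom on it. As drawn, N7 has a formal positive charge and C8 a formal negative charge.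

What stands at the product end? The same biphenyl skeleton with the same chlorine atom, and now a cyano group on C3. Here C3 is bonded to C8, and C8 is joined to N7 by a triple bond. The chain runs C3, C8, N7, it ends at N7, and the drawn structure carries no formal charges.

Which bonds change? Two bonds do. C3-C8 forms. C3-N7 breaks. N7 and C8 are drawn with a triple bond between them at both ends of the path, so the two atoms of the group exchange their places with respect to C3.

What does the ring carbon keep? C3 stays in its ring, with its two ring bonds drawn alike at both ends of the path. Its bond to the substituent is the one that passes from one atom to the other.

What sits at the reacting atoms? The two ring neighbours of C3 each carry a hydrogen atom. The ring position opposite C3 carries the second ring, and the chlorine atom stands on that second ring. N7 and C8 are bonded to each other and to C3. Both bonds that change run to C3, the ring carbon.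

Counted from the minimum at the reactant end of the path, the energies are electronic, at B3LYP-D3(BJ)/def2-SVP in the gas phase; how far a bond has come is measured by the share made of its change in Wiberg bond order from end to end of the path. 42.0 kcal/mol up to the saddle point, -19.3 kcal/mol from end to end of the path. The saddle point in numbers: C3-C8 1.63 Å (bond order 0.70) and C3-N7 1.79 Å (bond order 0.44).

On the mean the two forming and breaking bonds have come 61% of their way at the saddle point; the 195 steps of its class computed alike show a median of 61%, eight of ten between 53% and 62%: this step lies at that median. Taken class by class, 87 classes computed alike: the classes' saddle points lie at a median of 27% in the third with the most downhill median reaction energies (-107.9 kcal/mol to -31.5 kcal/mol), 39% in the middle third, 51% in the third at the uphill end (-9.5 kcal/mol to +39.7 kcal/mol); this step's class, at -19.3 kcal/mol, belongs to the middle third; for related steps textbooks know this direction, the more downhill the earlier the saddle point, as the Hammond postulate. A next step of this step's class has 8 points to allow for around the class's median: eight of ten or more of its steps keep within that.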